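`CC[C:7]1(C)[CH2:1][C:2](=O)[CH2:9]1>>CC[C:7](C)=[CH2:9].O=[C:2]=[CH2:1]`

`C[C:7]1(Oc2ccccc2)[CH2:1][C:2](=O)[CH2:9]1>>C[C:7](Oc1ccccc1)=[CH2:9].O=[C:2]=[CH2:1]`

The pair shown is made of two reactions of a single class: from left to right as drawn, a [2+2] cycloreversion of a cyclobutanone to a ketene and an alkene each time.

One group separates the two starting ketones: where the ethyl member has an ethyl group on C7, the phenoxy member has a phenoxy group, joined to C7 through its oxygen. On the left of each arrow stands a single molecule, a four-membered ring of C7, C1, C2 and C9, with the carbonyl at C2 and with C7 across the ring from it, also carrying a methyl group. On the right stand two molecules: ketene, made up of C1 and C2 with the carbonyl oxygen, and an alkene holding C7 and C9. In both members, C1-C7 breaks and C2-C9 breaks. The right-hand side has two double bonds that the left-hand side lacks: C1-C2 rises to a double bond, and C7-C9 rises to a double bond. The changed group sits directly on C7, an atom whose bonds change, on both sides of the arrow. On the right, the ethyl group of the ethyl member and the phenoxy group of the phenoxy member each stand on the double-bond carbon C7 of the alkene, and the ketene carries neither.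

Two reaction energies within 1.0 kcal/mol of each other are too close to call; otherwise the more negative one is named as the lower; structures are not part of the comparison: reactants and products are those of B3LYP-D3(BJ)/def2-SVP, and so are the harmonic frequencies; for both members the reaction energy is taken between the separate, relaxed molecules of the two sides, right-hand side less left-hand side; the four reaction energies are computed at B3LYP-D3(BJ)/def2-SVP for the gas phase; in the free energies the temperature is 298.15 K and each molecule is an ideal gas at 1 atm; two product molecules have more free motion than the one reactant had, and only the free energy counts that gain of entropy.

In electronic energy the reaction energy of the ethyl member is 25.4 kcal/mol and that of the phenoxy member 24.0 kcal/mol, so that the phenoxy member lies 1.4 kcal/mol lower.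

In free energy the ethyl member shows a reaction energy of 8.9 kcal/mol, the phenoxy member one of 6.6 kcal/mol; the phenoxy member's reaction energy is the lower of the two, by 2.3 kcal/mol.

The difference, the phenoxy member's reaction energy less the ethyl member's, is itself a reaction energy: that of a formal exchange, the phenoxy member's reaction run forwards and the ethyl member's run backwards.

The ethyl member's reaction energy shifts by -16.5 kcal/mol between electronic energy and free energy; the phenoxy member's shifts by -17.4 kcal/mol; the difference between the two changes by 0.9 kcal/mol, from -1.4 kcal/mol to -2.3 kcal/mol.

Within the class (49 counted pairs from 48 reactions), signs aside, the median is 16.2 kcal/mol for a reaction energy's shift and 0.4 kcal/mol for a difference's change, and 0.7 kcal/mol bounds the change in eight pairs out of ten; a lower member is named in electronic energy in 38 pairs; in free energy that member stays lower in 38, gives way in none, and the call is too close in none; this pair was itself counted.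

Looking ahead to the next pair of this class, the difference in electronic energy serves as the estimate in free energy, to within 0.7 kcal/mol eight times out of ten; the lower member stays the lower in 38 of 38 pairs that can be ranked; one reaction energy alone shifts by 16.2 kcal/mol in the median, at least double the 0.4 kcal/mol of a difference; whether the harmonic treatment is right in itself, these counts do not say.

Held against that rule, this pair's difference changes by 0.9 kcal/mol, outside the rule's 0.7 kcal/mol; the ranking is the same both times: the phenoxy member lies lower in electronic energy and in free energy.

How often such an estimate holds was counted on some computed cases of the class; for further cases it may hold less often.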